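I start at the reactant end, with two separate molecules and every atom still in its own partner. The step as drawn: `CC[C:5]#[N+:8][CH2-:1].CC(C)[C:3]#[C:6]C>>CC[C:5]1=[N:8][CH2:1][C:6](C)=[C:3]1C(C)C`. The step drawn here, read from left to right, is a 1,3-dipolar cycloaddition of a nitrile ylide to an alkyne.

I take the left partner. In `CC[C:5]#[N+:8][CH2-:1]`, C5 carries an ethyl group and is joined to N8 by a triple bond. N8 carries the positive formal charge and is joined to C1. C1 is a methylene end with the negative formal charge. The right partner is `CC(C)[C:3]#[C:6]C`. C3 carries an isopropyl group, C6 carries a methyl group, and C3-C6 is the triple bond of the alkyne.

Now the right side. The product `CC[C:5]1=[N:8][CH2:1][C:6](C)=[C:3]1C(C)C` holds a ring of five atoms. I walk round it: C5, N8, C1, C6, C3, and back to C5. That gives me the bonds. Two bonds form, C5-C3 and C1-C6. C3-C6 is drawn double in the product. C5 and N8 are drawn double there too. The formal charges are gone from the drawing. C1 keeps its two hydrogens, and the ethyl, isopropyl and methyl groups stay on the atoms that carried them. So each end of the left partner meets one end of the alkyne: C5 meets C3, and C1 meets C6.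

That is what the drawing settles. The rest I take from the calculation, along the path. My convention for energies: unless the sentence names something else, read every energy as electronic energy at B3LYP-D3(BJ)/def2-SVP in the gas phase and every barrier as measured from the complex of the two partners. A second convention: the bond orders are of Wiberg's kind, in the IAO basis and the charges are IAO charges.

I watch two pairs of atoms, C5 with C3 and C1 with C6. 25% of the way along the stretch of the path in which the bonds change, the electronic energy at B3LYP-D3(BJ)/def2-SVP in the gas phase lies 14.6 kcal/mol above the complex of the two partners; C5-C3 measures 2.48 Å (bond order 0.18), C1-C6 measures 2.54 Å (0.17).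

Where does the transition state lie? The transition state is reached at 28% of the stretch of the path in which the bonds change.

How high is the barrier there? The calculation gives a 14.7 kcal/mol barrier above the complex of the two partners, in electronic energy at B3LYP-D3(BJ)/def2-SVP in the gas phase. Beside it stands a 16.0 kcal/mol barrier above the complex of the two partners, in electronic energy at ωB97M-V/def2-TZVP//B3LYP-D3(BJ)/def2-SVP in the gas phase.

How far have the two forming bonds come at the transition state? The two forming bonds have made 19% of their change in bond order at the transition state, on average: by that measure (under 40% early, over 60% late) it is early; where it lies on the way, in per cent of the stretch, is another measure.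

Now the path as a whole. The path runs in one stage.

Then I look at C5-C3 and C1-C6 again. 97% of the way along the stretch of the path in which the bonds change, the electronic energy at B3LYP-D3(BJ)/def2-SVP in the gas phase lies 58.4 kcal/mol below the complex of the two partners; C5-C3 measures 1.69 Å (bond order 0.97), C1-C6 measures 1.53 Å (0.99).

From the point at 97% of that stretch the energy has 24.4 kcal/mol yet to fall to the minimum at the product end of the path. The step has a reaction energy that comes to -82.8 kcal/mol between the minima at the two ends of the path, in electronic energy at B3LYP-D3(BJ)/def2-SVP in the gas phase.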